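What does it cost to join these two molecules through one new carbon-carbon bond? I write the step down before anything else: `O=C1N([CH:9]C)[C@@H](CCC)CCC[C@@H]1NC([C@H](Cc1ccccc1)S)=O.[CH:5](C(OC)=O)=[CH2:7]>>c1(C[C@H](S)C(N[C@@H]2C(N([C@@H:9]([CH2:7][CH:5]C(=O)OC)C)[C@H](CCC2)CCC)=O)=O)ccccc1`. In kind, the step is an attack of a carbon radical on an alkene that bears an acceptor group. Now I read the structures. The substrate carries its radical centre at C9. C9 holds one hydrogen, a methyl group and the ring nitrogen. That nitrogen also bonds to a carbonyl carbon. The ring around it has seven atoms. A propyl group and a side chain with sulfur and a phenyl group lie further out. The methyl acrylate offers C7, a methylene end, and C5, which bears the ester group. One bond forms: C9-C7. Nothing breaks as drawn. C7-C5 falls to a single bond. In the product the radical centre stands on C5, beside the ester group. Two lengths matter now. At the transition state, how long is C9-C7? How far has C7-C5 stretched? The saddle point shows C9-C7 at 2.22 Å at the saddle, with C7-C5 at 1.36 Å at the saddle point. I need the outer pictures for scale. For the alkene carbons I put down C7-C5 measuring 1.33 Å at the reactant end and C7-C5 measuring 1.48 Å at the end of the path. For the other pair I put down C9-C7 measuring 1.56 Å at the product end. Next comes the energy, and I fix the terms: the scale is gas-phase electronic energy, from the partners' complex. The neural network potential OrbMol v2 supplied energies and coordinates. How high is the climb? It comes out as a 6.1 kcal/mol barrier. Where does the step finish? I get a reaction energy of -16.7 kcal/mol between the path's two minima. A single conformer and arrangement of the partners was followed, and a lower one may exist. The potential was trained to match ωB97M-V with def2-TZVPD.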